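What the forecaster could see was the drawn reaction, `C[CH:5](C)/[N:7]=[C:4](/N)[OH:8]>>C[C:5](C)=[N:7][C:4](N)=[O:8].[H][H]`, together with the bonds that change; what it could not see was any number of the calculation. The drawn structures say this much. In the reactant `C[CH:5](C)/[N:7]=[C:4](/N)[OH:8]`, the hydroxyl hydrogen H8 is bonded to O8, and O8 to C4, which also bears an amino group. C4 is doubly bonded to N7, and N7 is bonded to C5, the carbon that carries two methyl groups and the hydrogen H5. On the product side stand `C[C:5](C)=[N:7][C:4](N)=[O:8]` and dihydrogen, `[H][H]`. Between the two pictures H8-H5 forms, while C5-H5 breaks and O8-H8 breaks. In the drawn skeleton C5-N7 rises to a double bond, C4-N7 drops to a single bond, and C4-O8 rises to a double bond. The reacting atoms H8, O8, C4, N7, C5 and H5 form a ring of six atoms at the transition state.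

From these structures the forecaster reasoned toward a barrier by weighing what should make the elimination easier against what should keep it costly. It reasoned that a six-membered arrangement would let an acidic hydrogen on oxygen meet a hydridic hydrogen on carbon with little distortion. The forecaster thought that the two methyl groups on C5 would stabilise positive character developing there. The amino group on C4 was expected to donate into the forming carbonyl system. The forecaster judged that these features should bring the barrier below that of four-centre eliminations of dihydrogen. It nonetheless expected the loss of dihydrogen from a bond of carbon to hydrogen and a bond of oxygen to hydrogen to remain costly.

On the geometry, the forecaster expected the transfer of H5 away from C5 to be far along, with H8 still partly attached to O8. The contact between H8 and H5 should then be short, though longer than in dihydrogen itself. The bond from O8 to H8 was expected to be clearly stretched beyond its resting length. The forecaster concluded that a nearly assembled dihydrogen unit and two strongly elongated breaking bonds would mean a late transition state.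

The energies are electronic energies at B3LYP-D3/TZVP in the gas phase, each side as the set optimised it, each molecule on its own: the energies and the saddle point come from the RGD1 data set, which assigned the saddle point to this reaction with a trained classifier and reports no path followed from it at a DFT level. Ours are the bond orders (Wiberg, IAO basis) and the IAO charges, at B3LYP-D3(BJ)/def2-SVP on the set's geometries.

The geometry of the six-atom ring comes before the energies. For the new bond between the two hydrogens, the optimised saddle point has an H8-H5 distance of 0.92 Å at the transition state. The forecast of 0.97 Å for H8-H5 is 0.05 Å longer than the calculated value and counts as a hit. The hydroxyl bond appears in the same structure with an O8-H8 distance of 1.38 Å. On this second distance, the forecast of 1.32 Å for O8-H8 is 0.06 Å shorter than the calculated value and counts as a hit. The third of the forming and breaking bonds shows a C5-H5 distance of 1.65 Å; no length was committed to for it.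

The bond orders describe the same picture in another measure. The calculation finds H8-H5 with a bond order of 0.53, and for the two breaking bonds the bond order of C5-H5 at the transition state, 0.29, and that of O8-H8, 0.32, are about the same. In the skeleton of the ring there are C5-N7 with a bond order of 1.42 at the transition state, C4-N7 with a bond order of 1.34 and C4-O8 with a bond order of 1.36. Expressed as shares of each bond's change, H8-H5 has made 52% of its change in bond order, C5-H5 has made 68% of its change in bond order, and O8-H8 has made 62% of its change in bond order. The three forming and breaking bonds have made 61% of their change in bond order on average. As to where the saddle point lies between the two sides, the blind forecast that the transition state would be late holds: the saddle point is late.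

The energies remain. The products stand at a reaction energy that comes to 9.5 kcal/mol. For the back reaction, the addition of dihydrogen to `CC(C)=NC(N)=O`, the data set has a reverse barrier above the separate products that comes to 29.6 kcal/mol. In the forward direction the saddle point gives a 39.1 kcal/mol barrier above the reactant. The blind forecast of 60.0 kcal/mol for the barrier lies 20.9 kcal/mol over the calculated value.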